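Which way round does `C#[N+][CH2-]` add to `FC(F)(F)C1=CCCCC1`, and can the calculation tell the two orientations apart?

Good question, and the place to begin is the drawings. Both orientations start from the same two molecules, so let us number their atoms: `[CH:1]#[N+:5][CH2-:9]` and `FC(F)(F)[C:8]1=[CH:6]CCCC1`. In the small molecule, N5 stands between two carbons and bears a positive formal charge. C1, with one hydrogen, is tied to N5 by a triple bond, and C9 is a methylene end with a negative formal charge. In the ring molecule, six carbons make up the ring. C6 carries a hydrogen, C8 carries the trifluoromethyl group, and these two atoms share the double bond.

Now look at what has to happen. The two ends of the small molecule, C1 and C9, must each find one of the two ring carbons, and there are two ways to pair them. Path 2 pairs C1 with C6 and C9 with C8: `[CH:1]#[N+:5][CH2-:9].FC(F)(F)[C:8]1=[CH:6]CCCC1>>FC(F)(F)[C@@:8]12CCCC[C@@H:6]1[CH:1]=[N:5][CH2:9]2`. Path 1 pairs C1 with C8 and C9 with C6: `[CH:1]#[N+:5][CH2-:9].FC(F)(F)[C:8]1=[CH:6]CCCC1>>FC(F)(F)[C@:8]12CCCC[C@H:6]1[CH2:9][N:5]=[CH:1]2`. On both paths, C6-C8 drops to a single bond. The products are `FC(F)(F)[C@@:8]12CCCC[C@@H:6]1[CH:1]=[N:5][CH2:9]2` and `FC(F)(F)[C@@:8]12[CH:1]=[N:5][CH2:9][C@@H:6]1CCCC2`. Each has a ring of five atoms fused to the ring of six, with one carbon-nitrogen double bond in the new ring. The difference lies in the neighbour of the carbon bearing the trifluoromethyl group: on path 2 it is the methylene carbon C9, and on path 1 it is C1, which keeps its hydrogen.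

Three questions are open. How far have the new bonds come at each transition state? How high is each barrier? And can the calculation separate the two paths?

Take the bonds to begin with. The bond orders are of Wiberg's kind, in the IAO basis and the charges are IAO charges, at B3LYP-D3(BJ)/def2-SVP. Follow path 2 up to its saddle point: C1-C6 has covered 28% of the way to its product bond order at the transition state of path 2, and C9-C8 has covered 23% of the way to its product bond order. Now take the other pairing: C1-C8 has covered 25% of the way to its product bond order at the transition state of path 1, and C9-C6 has covered 27% of the way to its product bond order.

Next come the energies. The level is ωB97M-V/def2-TZVP//B3LYP-D3(BJ)/def2-SVP in the gas phase, the energies are given in electronic energy and a barrier is counted from the separated molecules, unless something else is named. Set the two saddle points side by side: the barrier in electronic energy above the separated molecules at ωB97M-V/def2-TZVP//B3LYP-D3(BJ)/def2-SVP in the gas phase on path 2, 8.5 kcal/mol, and that on path 1, 8.6 kcal/mol, are about the same. Put as a gap, the barrier in electronic energy above the separated molecules at ωB97M-V/def2-TZVP//B3LYP-D3(BJ)/def2-SVP in the gas phase of path 1 and that of path 2 lie 0.1 kcal/mol apart, which counts as about the same. For the third question, path 2 and path 1 lie too close to name a winner.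

With that settled, we can look at the two saddle points in a little detail, one question at a time. Where do they stand along their paths? The transition state is early in both paths. How do the two new bonds of path 1 compare? At the transition state of path 1, C9-C6 and C1-C8 are about equally far along. What about the charges on the two ends of the small molecule? The two paths are about the same in the charge on C1 and the charge on C9, all at the transition state.

The ring carbons C6 and C8 are the next atoms to ask about. Path 2 has -0.13 e on C6 at the transition state of path 2 and -0.11 e on C8. Path 1 has -0.17 e on C6 at the transition state of path 1 and -0.06 e on C8.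

Now turn to the two products drawn above. Between them, the reaction energy in electronic energy between the separate, relaxed molecules of the two sides at ωB97M-V/def2-TZVP//B3LYP-D3(BJ)/def2-SVP in the gas phase on path 2, -75.3 kcal/mol, is lower than that on path 1, -73.8 kcal/mol. The geometry calculations themselves supply a second pair of barriers: the barrier in electronic energy above the separated molecules at B3LYP-D3(BJ)/def2-SVP in the gas phase on path 2, 5.5 kcal/mol, and that on path 1, 5.6 kcal/mol, are about the same.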